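Note to self, start from the drawing: `C=CC[N+:1](=[CH2:7])[O-:3].CC(=O)N(C)[CH:2]=[CH2:8]>>C=CC[N:1]1[CH2:7][CH2:8][C@@H:2](N(C)C(C)=O)[O:3]1`. N1 carries the allyl group, O3 and the methylene carbon C7, with a formal plus on N1 and a formal minus on O3. On the other partner, C2 bears an amide nitrogen that also has a methyl and an acetyl group, and C8 is the bare methylene end. C7-C8 and O3-C2 are the two bonds that form, closing a five-membered ring of N1, C7, C8, C2 and O3.

The step drawn here, read from left to right, is a 1,3-dipolar cycloaddition of a nitrone to an alkene.

The forecaster reasoned that the acetyl group would temper the push from the amide nitrogen. The forecaster judged that the alkene would be activated only moderately, and it reasoned from that match to its estimate of the barrier. The forecaster expected the reaction to release energy, since two pi bonds would be traded for two sigma bonds. The forecaster thought that the lost delocalization of the dipole and the lost conjugation of the alkene would offset some of that gain.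

The saddle point in question is endo, its reacting atoms forming a ring of five. For everything below, the level is ωB97M-V/def2-TZVP//B3LYP-D3(BJ)/def2-SVP in the gas phase, the energies are given in electronic energy and a barrier is counted from the separated molecules, unless something else is named. The starting figure for this saddle point is a barrier that comes to 13.3 kcal/mol in electronic energy above the separated molecules at ωB97M-V/def2-TZVP//B3LYP-D3(BJ)/def2-SVP in the gas phase. Concerning that climb, the blind forecast of 14.5 kcal/mol for the barrier in electronic energy above the separated molecules at ωB97M-V/def2-TZVP//B3LYP-D3(BJ)/def2-SVP in the gas phase proved 1.2 kcal/mol too high, which counts as a hit.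

Now up the ladder of energies, same zero. First rung: a barrier that comes to 14.9 kcal/mol in electronic energy with zero-point energy above the separated molecules at ωB97M-V/def2-TZVP//B3LYP-D3(BJ)/def2-SVP in the gas phase. Then comes a barrier that comes to 14.3 kcal/mol in enthalpy above the separated molecules at ωB97M-V/def2-TZVP//B3LYP-D3(BJ)/def2-SVP in the gas phase. The harmonic treatment of the free energy gives a barrier that comes to 28.4 kcal/mol in free energy (harmonic, 1 atm) above the separated molecules at ωB97M-V/def2-TZVP//B3LYP-D3(BJ)/def2-SVP in the gas phase. Handling the low modes differently leads to a barrier that comes to 29.1 kcal/mol in free energy (low modes after Grimme, 1 atm) above the separated molecules at ωB97M-V/def2-TZVP//B3LYP-D3(BJ)/def2-SVP in the gas phase.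

A standard state says at which reference pressure or concentration each species is counted; for dissolved molecules that is the molar scale, and a gas uses a pressure. On the molar scale the harmonic route has a barrier that comes to 26.5 kcal/mol in free energy (harmonic, 1 M) above the separated molecules at ωB97M-V/def2-TZVP//B3LYP-D3(BJ)/def2-SVP in the gas phase. The Grimme route on that scale has a barrier that comes to 27.2 kcal/mol in free energy (low modes after Grimme, 1 M) above the separated molecules at ωB97M-V/def2-TZVP//B3LYP-D3(BJ)/def2-SVP in the gas phase.

All of that counts from the separated molecules. The other zero gives a barrier that comes to 18.5 kcal/mol in electronic energy above the complex of the two partners at ωB97M-V/def2-TZVP//B3LYP-D3(BJ)/def2-SVP in the gas phase. The same complex gives a barrier that comes to 18.0 kcal/mol in enthalpy above the complex of the two partners at ωB97M-V/def2-TZVP//B3LYP-D3(BJ)/def2-SVP in the gas phase. With the Grimme route it gives a barrier that comes to 20.7 kcal/mol in free energy (low modes after Grimme, 1 atm) above the complex of the two partners at ωB97M-V/def2-TZVP//B3LYP-D3(BJ)/def2-SVP in the gas phase.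

Next question: how far apart do the two zeros lie? Counted from the complex of the two partners the barrier in electronic energy at B3LYP-D3(BJ)/def2-SVP in the gas phase is 9.0 kcal/mol higher than counted from the separated molecules. One caution: in a basis of this size each partner borrows the other's basis functions once the two are close, which lowers the complex and the transition state by a few kcal/mol against the separated molecules (basis-set superposition).

That leaves where the step leads, the ring on the right of the drawing.

The two sides show a reaction energy of -34.7 kcal/mol in electronic energy between the separate, relaxed molecules of the two sides at ωB97M-V/def2-TZVP//B3LYP-D3(BJ)/def2-SVP in the gas phase. The blind forecast of -27.0 kcal/mol for the reaction energy in electronic energy between the separate, relaxed molecules of the two sides at ωB97M-V/def2-TZVP//B3LYP-D3(BJ)/def2-SVP in the gas phase proved 7.7 kcal/mol too high. The path has a reaction energy of -26.3 kcal/mol in electronic energy between the minima at the two ends of the path at ωB97M-V/def2-TZVP//B3LYP-D3(BJ)/def2-SVP in the gas phase. It also has a reaction energy of -19.6 kcal/mol in electronic energy between the minima at the two ends of the path at B3LYP-D3(BJ)/def2-SVP in the gas phase.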